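`C[C:1](=[O:8])[CH-:3][N+:2]#[C:9]C1OCCO1`

Notes for later, on one ring closure. Start with what sits around the reacting atoms. C1 carries a methyl group and is double-bonded to the carbonyl oxygen O8. Next to C1 stands C3, which has one hydrogen and the formal negative charge. C3 is also bonded to N2, which has the formal positive charge. N2 is triple-bonded to C9, and C9 carries a ring substituent on its other side. That substituent is a saturated five-membered ring with two oxygens, attached through the carbon between them, and it is drawn unchanged on both sides.

The whole step as drawn: `C[C:1](=[O:8])[CH-:3][N+:2]#[C:9]C1OCCO1>>C[c:1]1[o:8][c:9](C2OCCO2)[n:2][cH:3]1`

The step drawn here, read from left to right, is a ring closure of a C-acyl nitrile ylide to an oxazole.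

Now the two sides against each other. O8 and C9 sit at the two ends of the open chain O8, C1, C3, N2, C9, and the one bond drawn as forming is C9-O8. The new ring in the product has five members. O8 has only C1 as a neighbour on the left, and C1 and C9 on the right. N2 has C3 and C9 as neighbours on both sides. The methyl group stays on C1 and the hydrogen stays on C3. Both formal charges are gone on the right-hand side.

Throughout these notes, bond orders are Wiberg bond orders in the IAO basis. Read as drawn, C1-O8 drops to a single bond and C3-C1 rises to a double bond. C9-N2 goes from triple on the left to double in the ring on the right.

Where does the transition state lie? The transition state lies at 23% of the stretch of the path in which the bonds change. And how far has the bond change come there? Judged by how far the bond change has come at the transition state, 12% (under 40% early, over 60% late), the transition state is early; the per cent of the stretch says where it lies on the way, which is another measure. Along the path the bonds change in one stage.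

Now the energies. Barriers are counted from the minimum at the reactant end of the path; unless something else is named they are given in electronic energy, in the gas phase, at B3LYP-D3(BJ)/def2-SVP. How high is the barrier? The climb comes out as a 2.4 kcal/mol barrier in electronic energy above the minimum at the reactant end of the path at B3LYP-D3(BJ)/def2-SVP in the gas phase. The single-point value beside it is a 1.6 kcal/mol barrier in electronic energy above the minimum at the reactant end of the path at ωB97M-V/def2-TZVP//B3LYP-D3(BJ)/def2-SVP in the gas phase.

The bond to watch is C9-O8: at 23% of the stretch of the path in which the bonds change the electronic energy at B3LYP-D3(BJ)/def2-SVP in the gas phase is 2.4 kcal/mol above the minimum at the reactant end of the path, with C9-O8 at 2.44 Å (bond order 0.20). Where is C9-O8 half changed? C9-O8 is half changed at 64% of the stretch of the path in which the bonds change. Again C9 and O8: at 99% of the stretch of the path in which the bonds change the electronic energy at B3LYP-D3(BJ)/def2-SVP in the gas phase is 29.3 kcal/mol below the minimum at the reactant end of the path, with C9-O8 at 1.43 Å (bond order 1.03). At 99% of that stretch the path is not yet at its end: the energy there lies 9.6 kcal/mol above the minimum at the product end of the path. The calculation finds a reaction energy in electronic energy between the minima at the two ends of the path at B3LYP-D3(BJ)/def2-SVP in the gas phase that comes to -38.9 kcal/mol. B3LYP-D3(BJ)/def2-SVP puts this step's reaction energy too high: on the same geometries ωB97M-V/def2-TZVP gives -47.2 kcal/mol.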